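Here is what the forecaster saw, and I look at it the same way: `[H]/N=[C:5](/C)[NH2:8].N[N:9]=[O:7]>>[H]/N=[C:5](/C)[O:7][N:9](N)[NH2:8]`. The forecaster thought at once of a four-center exchange. Partner A is `[H]/N=[C:5](/C)[NH2:8]`, which bears C5 and N8, and partner B is `N[N:9]=[O:7]`, which bears O7 and N9.

I read the drawing before anything else. C5 carries a methyl group, an imino nitrogen and the amino nitrogen N8. N9 carries an amino group and a double bond to O7. On the right of the arrow, O7 is bonded to C5 and to N9. N9 now carries N8 as well, beside its amino group. C5 keeps its methyl group and its imino nitrogen. So N8-N9 forms and C5-O7 forms. C5-N8 breaks. N9-O7 drops to a single bond. That makes two bonds formed and one broken. The reacting atoms form a ring of four atoms: C5, N8, N9 and O7. I fix that ring in my mind and go on.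

Now I follow the forecaster's reasoning. The forecaster pictured two pushes around that ring. It pictured the lone pair of N8 going into N9 and O7 going into C5. It reasoned that these two pushes would have to be synchronized. The forecaster argued that a ring this small would keep the forming and breaking bonds away from comfortable angles. It concluded that the exchange should be costly. It reasoned that a nitrogen with three nitrogen and oxygen neighbors would hold several weak bonds. It expected the step to be noticeably endothermic. The forecaster reasoned that an endothermic step would push the transition state toward the product. It expected a stretched C5-N8 distance and an N8-N9 distance close to a bonded one. The forecaster concluded that the transition state would be late.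

Now I open the calculation. I need a convention before any energy. Unless something else is named, an energy here is an electronic energy at M06-2X/def2-TZVP on geometries from B3LYP-D3(BJ)/def2-SVP in the gas phase, and a barrier is counted from the complex of the two partners. What kind of path is this? The path runs in one stage. The calculation finds a single imaginary frequency of 712i cm-1. Which pair of frontier orbitals lies closer? The gap from the HOMO of partner A to the LUMO of partner B at B3LYP-D3(BJ)/def2-SVP, 5.3 eV, is smaller than the gap from the HOMO of partner B to the LUMO of partner A at B3LYP-D3(BJ)/def2-SVP, 7.3 eV.

How high is the climb? The computed step has a barrier in electronic energy above the complex of the two partners at M06-2X/def2-TZVP//B3LYP-D3(BJ)/def2-SVP in the gas phase that comes to 82.0 kcal/mol. The blind forecast of 47.0 kcal/mol for the barrier in electronic energy above the complex of the two partners at M06-2X/def2-TZVP//B3LYP-D3(BJ)/def2-SVP in the gas phase lies 35.0 kcal/mol under the calculated value. I move on to the energy of the whole step. Here the calculation has a reaction energy in electronic energy between the minima at the two ends of the path at M06-2X/def2-TZVP//B3LYP-D3(BJ)/def2-SVP in the gas phase that comes to 26.5 kcal/mol.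

Now the bonds, one at a time. I begin with the link between the two nitrogens. The optimised structure has N8-N9 measuring 1.72 Å at the transition state. The forecast of 1.75 Å for N8-N9 is 0.03 Å longer than the calculated value and counts as a hit. For scale, the same link has N8-N9 measuring 1.41 Å at the product end of the path.

The bond that breaks is my next stop. On the computed path it has C5-N8 measuring 1.40 Å at the reactant end of the path, and then C5-N8 measuring 1.73 Å at the transition state. The forecast of 2.05 Å for C5-N8 is 0.32 Å longer than the calculated value. That leaves the link from carbon to oxygen. Here I read C5-O7 measuring 1.71 Å, and then C5-O7 measuring 1.38 Å at the product end of the path.

Next I want bond orders and charges. Charges are IAO charges and bond orders are Wiberg bond orders in the IAO basis, at B3LYP-D3(BJ)/def2-SVP. The computed values are an N8-N9 bond order of 0.69 at the transition state, a C5-O7 bond order of 0.52 and a C5-N8 bond order of 0.59. Alongside them stands an N9-O7 bond order of 1.08. The ring atoms carry charges too, and I take them in pairs. I read C5 with a charge of 0.27 e at the reactant end of the path and C5 with a charge of 0.37 e at the transition state. Beside these stand O7 with a charge of -0.35 e at the reactant end of the path and O7 with a charge of -0.43 e at the transition state. The amino nitrogen has N8 with a charge of -0.52 e at the reactant end of the path and N8 with a charge of -0.38 e at the transition state.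

How far has each bond come? N8-N9 stands at 66% of its change in bond order, C5-O7 stands at 51% of its change in bond order, and C5-N8 stands at 47% of its change in bond order. The three forming and breaking bonds have made 55% of their change in bond order on average, and the calculation adds a synchronicity of 0.90 at the transition state. C5-O7 and C5-N8 are about equally far along at the transition state. As for the position on the path, the blind forecast that the transition state would be late does not hold: the saddle point is central.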